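`Br[C:9]1=[CH:7][CH2:5][CH2:4]1>>Br[C:9]([CH:7]=[CH2:5])=[CH2:4]`

`CC(C)(C)[C:9]1=[CH:7][CH2:5][CH2:4]1>>CC(C)(C)[C:9]([CH:7]=[CH2:5])=[CH2:4]`

One class holds both reactions shown: taken from left to right as drawn, either one is an electrocyclic ring opening of a cyclobutene.

The one change between the two structures is the group on C9: a bromine atom in the bromo member, a tert-butyl group in the tert-butyl member. On the left-hand side of each reaction stands a cyclobutene, a four-membered ring of C4, C5, C7 and C9, with its double bond between C7 and C9. On the right-hand side stands an open-chain diene with C4 and C5 as its two methylene ends. The bond changes are the same in both members. C5-C4 breaks. C5-C7 rises to a double bond. C9-C4 rises to a double bond. C7-C9 drops to a single bond. The group sits directly on C9, itself an atom whose bonds change, on the left-hand side and on the right-hand side alike.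

Structures are not part of the comparison: reactants and products are those of B3LYP-D3(BJ)/def2-SVP, and so are the harmonic frequencies; lower means more negative or less positive, and a lower member is named only where the two differ by more than 1.0 kcal/mol; either member's reaction energy is a difference between the reactant and the product, each at its lowest located minimum: right-hand side less left-hand side; what is compared throughout is the reaction energy at B3LYP-D3(BJ)/def2-SVP in the gas phase; the conditions behind a free energy are an ideal gas at 1 atm for each molecule, and 298.15 K.

The bromo member's reaction energy in electronic energy amounts to -8.9 kcal/mol, the tert-butyl member's to -4.6 kcal/mol; the difference comes to 4.3 kcal/mol, and the lower value belongs to the bromo member.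

In free energy, -10.3 kcal/mol is computed as the reaction energy of the bromo member, -5.5 kcal/mol as that of the tert-butyl member; the difference comes to 4.8 kcal/mol, and the lower value belongs to the bromo member.

The tert-butyl member's reaction energy less the bromo member's equals the energy of an exchange on paper, in which the tert-butyl member's reaction runs forwards and the bromo member's backwards.

On going from electronic energy to free energy the reaction energy of the bromo member shifts by -1.4 kcal/mol, the one of the tert-butyl member by -0.9 kcal/mol; the difference reads +4.3 kcal/mol in electronic energy and +4.8 kcal/mol in free energy and so changes by 0.5 kcal/mol.

For 177 pairs from 120 reactions of the class, a reaction energy shifts by 1.2 kcal/mol in the median, a difference by 0.4 kcal/mol (sizes only); eight in ten differences change by 0.7 kcal/mol at most; a lower member is named in electronic energy in 114 pairs; in free energy that member stays lower in 108, gives way in none, and the call is too close in 6; this pair is part of that count.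

For one more pair from the class, no correction is applied: the difference in electronic energy is taken over in free energy, and eight times out of ten that misses by 0.7 kcal/mol or less; the ranking is kept in 108 of 114 ranked pairs; single reaction energies are shifted at least twice as much, 1.2 kcal/mol against 0.4 kcal/mol in the median; the 0.7 kcal/mol reflects how the differences scatter, not how accurate the harmonic treatment is.

The rule, applied to this pair, misses by 0.5 kcal/mol, within the 0.7 kcal/mol allowed; the ranking is the same both times: the bromo member lies lower in electronic energy and in free energy.

How often such an estimate holds was counted on some computed cases of the class; for further cases it may hold less often.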